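`COC(=O)C[NH2+:9][BH3-:6].N#CC[N:1]=[CH2:7]`

What does swapping the (methoxycarbonyl)methyl group on N9 for a methoxymethyl group do to this double hydrogen transfer?

Let us start from that single change. One reactant is `COC(=O)C[NH2+:9][BH3-:6]`, with (methoxycarbonyl)methyl on N9. Its counterpart is `COC[NH2+:9][BH3-:6]`, with methoxymethyl there. Both meet the same partner, `N#CC[N:1]=[CH2:7]`, and nothing else differs. The step, drawn for the (methoxycarbonyl)methyl member, is `COC(=O)C[NH2+:9][BH3-:6].N#CC[N:1]=[CH2:7]>>COC(=O)C[NH:9][BH2:6].N#CC[NH:1][CH3:7]`.

Read the drawing atom by atom. H9 passes from N9 to N1, and H6 passes from B6 to C7. So H9-N1 and H6-C7 form, H9-N9 and B6-H6 break, and C7-N1 drops to a single bond. The varied group stands on N9, an atom that loses a bond. Two questions are open. What does the change do to the barrier? And does it reach the hydrogen on nitrogen and the hydrogen on boron alike?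

Take the barrier to begin with. Unless something else is named, an energy here is an electronic energy at ωB97M-V/def2-TZVP on geometries from B3LYP-D3(BJ)/def2-SVP in the gas phase and a barrier is counted from the separated molecules. The calculation finds that from the (methoxycarbonyl)methyl member to the methoxymethyl member the barrier in electronic energy above the separated molecules at ωB97M-V/def2-TZVP//B3LYP-D3(BJ)/def2-SVP in the gas phase goes down by 2.3 kcal/mol, from 11.1 kcal/mol to 8.8 kcal/mol.

Now look at each transition state, one bond at a time. The bond orders are of Wiberg's kind, in the IAO basis, at B3LYP-D3(BJ)/def2-SVP. Start at N9, the atom that carries the group. In the optimised structures, H9-N9 at the transition state of the (methoxycarbonyl)methyl member, 1.19 Å, is longer than that bond at the transition state of the methoxymethyl member, 1.15 Å. H9 ends up on N1, the next place to look. There, H9-N1 at the transition state of the methoxymethyl member, 1.50 Å, is longer than that bond at the transition state of the (methoxycarbonyl)methyl member, 1.41 Å. For this hydrogen's two bonds, at the transition state of the (methoxycarbonyl)methyl member, H9-N1 and H9-N9 are about equally far along, and at the transition state of the methoxymethyl member, H9-N1 and H9-N9 are about equally far along.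

The other hydrogen, H6, ends up on C7. At that carbon, H6-C7 at the transition state of the (methoxycarbonyl)methyl member, 1.45 Å, is longer than that bond at the transition state of the methoxymethyl member, 1.36 Å. On how far its two bonds have come, B6-H6 and H6-C7 are about equally far along at the transition state of the (methoxycarbonyl)methyl member, and at the transition state of the methoxymethyl member, B6-H6 and H6-C7 are about equally far along. Setting the two hydrogens side by side in the methoxymethyl member, at the transition state of the methoxymethyl member, H9-N1 is less advanced than H6-C7, and B6-H6 is further along than H9-N1 at the transition state of the methoxymethyl member.

How evenly do the bonds change overall? Here, the synchronicity at the transition state of the methoxymethyl member, 0.80, is smaller than that at the transition state of the (methoxycarbonyl)methyl member, 0.90. The remaining measures are the two members are about the same in the B6-H6 distance and the mean share of their change in bond order that the four forming and breaking bonds have made, all at the transition state. As for the position along the path, the transition state is early in both members.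

Where does the step end? In the calculation, the reaction energy in electronic energy between the separate, relaxed molecules of the two sides at ωB97M-V/def2-TZVP//B3LYP-D3(BJ)/def2-SVP in the gas phase for the methoxymethyl member, -34.1 kcal/mol, is lower than that for the (methoxycarbonyl)methyl member, -32.5 kcal/mol.

And how does the H9-N1 distance stand beside the barrier?

In this pair the lower barrier in electronic energy above the separated molecules at ωB97M-V/def2-TZVP//B3LYP-D3(BJ)/def2-SVP in the gas phase goes with the longer H9-N1 distance at the transition state.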